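Bonds to break in `COC(OC)[C:4]1=[CH:5][C:2](=[O:8])[C:10](=[O:6])[O:3]1>>COC(OC)[C:4]([CH:5]=[C:2]=[O:8])=[O:3].[C-:10]#[O+:6]`: O3-C10 and C10-C2. Bonds to make between atoms that start apart: none. Both breaking bonds sit on C10. As drawn, from left to right, this step is a loss of carbon monoxide from a furan-2,3-dione to an alpha-oxoketene.

Reading the drawing: the reactant has a five-membered ring of O3, C4, C5, C2 and C10, with the dimethoxymethyl group on C4, O8 double-bonded to C2 and O6 double-bonded to C10. Once both ring bonds at C10 are gone, C10 and O6 leave as carbon monoxide, drawn with a triple bond between them. The rest of the ring opens into a chain. O3-C4 rises to a double bond, C5-C4 drops to a single bond and C2-C5 rises to a double bond. That leaves a ketone carbon at C4 and a ketene carbon at C2.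

Open questions: what does it cost to reach the saddle point, what is the energy between the two sides, and by how much do those numbers differ from level to level?

The saddle point and the minima on both sides were optimised at B3LYP-D3(BJ)/def2-SVP, and every other level here is a single point on those geometries. For the energies, what follows is electronic energy at B3LYP-D3(BJ)/def2-SVP in the gas phase wherever nothing else is named, with each barrier counted from the reactant at its lowest located minimum. The saddle point comes with a barrier of 25.7 kcal/mol in electronic energy above the reactant at its lowest located minimum at B3LYP-D3(BJ)/def2-SVP in the gas phase. Between the two sides the calculation has a 16.6 kcal/mol reaction energy in electronic energy between the separate, relaxed molecules of the two sides at B3LYP-D3(BJ)/def2-SVP in the gas phase.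

Now the single points, one functional after another, and within a functional one basis set after another. Take B3LYP/6-31G(d). The same saddle point carries a barrier of 24.8 kcal/mol in electronic energy above the reactant at its lowest located minimum at B3LYP/6-31G(d)//B3LYP-D3(BJ)/def2-SVP in the gas phase. For the two sides there is a 14.3 kcal/mol reaction energy in electronic energy between the separate, relaxed molecules of the two sides at B3LYP/6-31G(d)//B3LYP-D3(BJ)/def2-SVP in the gas phase. Going from B3LYP-D3(BJ)/def2-SVP to B3LYP/6-31G(d)//B3LYP-D3(BJ)/def2-SVP, in electronic energy in the gas phase, moves the barrier, counted from the reactant at its lowest located minimum, by 0.9 kcal/mol, which counts as about the same.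

Next functional, smaller basis set of its pair first: M06-2X/6-311+G(d,p). Here the saddle point has a barrier of 26.6 kcal/mol in electronic energy above the reactant at its lowest located minimum at M06-2X/6-311+G(d,p)//B3LYP-D3(BJ)/def2-SVP in the gas phase. The two sides are separated by a 10.1 kcal/mol reaction energy in electronic energy between the separate, relaxed molecules of the two sides at M06-2X/6-311+G(d,p)//B3LYP-D3(BJ)/def2-SVP in the gas phase. Going from B3LYP-D3(BJ)/def2-SVP to M06-2X/6-311+G(d,p)//B3LYP-D3(BJ)/def2-SVP, in electronic energy in the gas phase, moves the barrier, counted from the reactant at its lowest located minimum, by 0.8 kcal/mol, which counts as about the same.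

Then the other basis set, M06-2X/def2-TZVP. The saddle point now comes with a barrier of 27.5 kcal/mol in electronic energy above the reactant at its lowest located minimum at M06-2X/def2-TZVP//B3LYP-D3(BJ)/def2-SVP in the gas phase. The two sides come with an 11.7 kcal/mol reaction energy in electronic energy between the separate, relaxed molecules of the two sides at M06-2X/def2-TZVP//B3LYP-D3(BJ)/def2-SVP in the gas phase. Going from B3LYP-D3(BJ)/def2-SVP to M06-2X/def2-TZVP//B3LYP-D3(BJ)/def2-SVP, in electronic energy in the gas phase, raises the barrier, counted from the reactant at its lowest located minimum, by 1.8 kcal/mol.

The remaining level is ωB97X-D/def2-TZVP. Its entry for the saddle point is a barrier of 28.3 kcal/mol in electronic energy above the reactant at its lowest located minimum at ωB97X-D/def2-TZVP//B3LYP-D3(BJ)/def2-SVP in the gas phase. For the two sides the entry is a 13.2 kcal/mol reaction energy in electronic energy between the separate, relaxed molecules of the two sides at ωB97X-D/def2-TZVP//B3LYP-D3(BJ)/def2-SVP in the gas phase. Going from B3LYP-D3(BJ)/def2-SVP to ωB97X-D/def2-TZVP//B3LYP-D3(BJ)/def2-SVP, in electronic energy in the gas phase, raises the barrier, counted from the reactant at its lowest located minimum, by 2.6 kcal/mol.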